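Which bonds have to be made, and which lost, in `C/[CH:7]=[CH:5]/[CH:3]=[CH2:1].CO/[CH:8]=[CH:2]/C=O>>CO[C@@H:8]1[C@@H:7](C)[CH:5]=[CH:3][CH2:1][C@H:2]1C=O`? Two bonds form, C1-C2 and C7-C8. None breaks outright: C1-C3, C5-C7 and C2-C8 drop to a single bond, and C3-C5 rises to a double bond. C7 bears the methyl group, C8 the methoxy group and C2 the formyl group, and in the product C1, C2, C8, C7, C5 and C3 make up a six-membered ring. The step drawn here, read from left to right, is a Diels-Alder reaction.

What has to be known next is the saddle point between the two sides, and where its geometry comes from. It is endo, with the formyl group s-cis to the reacting C2-C8 double bond, its reacting atoms form a ring of six atoms, and it was optimised, like the minima on both sides, at B3LYP-D3(BJ)/def2-SVP. Every other level here is a single point on those geometries. Two questions stand open. How high is the barrier where the geometries were optimised? And what number does each other level give for this saddle point?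

The level is B3LYP-D3(BJ)/def2-SVP in the gas phase, the energies are given in electronic energy and a barrier is counted from the separated molecules, unless something else is named. The climb to the saddle point comes out as an 18.3 kcal/mol barrier at B3LYP-D3(BJ)/def2-SVP in the gas phase, in electronic energy, above the separated molecules. What of the step as a whole? The calculation finds a reaction energy of -32.9 kcal/mol at B3LYP-D3(BJ)/def2-SVP in the gas phase, in electronic energy, between the separate, relaxed molecules of the two sides.

Now the basis set alone changes: what does B3LYP-D3(BJ)/6-31G(d) give? The barrier entry there is an 18.4 kcal/mol barrier at B3LYP-D3(BJ)/6-31G(d)//B3LYP-D3(BJ)/def2-SVP in the gas phase, in electronic energy, above the separated molecules. For the step as a whole stands a reaction energy of -32.8 kcal/mol at B3LYP-D3(BJ)/6-31G(d)//B3LYP-D3(BJ)/def2-SVP in the gas phase, in electronic energy, between the separate, relaxed molecules of the two sides. Is that a real difference? In electronic energy in the gas phase, the change from B3LYP-D3(BJ)/def2-SVP to B3LYP-D3(BJ)/6-31G(d)//B3LYP-D3(BJ)/def2-SVP moves the barrier, counted from the separated molecules, by 0.1 kcal/mol: the two values count as about the same.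

One basis set is a thin test. What does the next name in that line give? For the saddle point this single point yields a 23.7 kcal/mol barrier at B3LYP-D3(BJ)/def2-TZVP//B3LYP-D3(BJ)/def2-SVP in the gas phase, in electronic energy, above the separated molecules. The whole step comes to a reaction energy of -24.8 kcal/mol at B3LYP-D3(BJ)/def2-TZVP//B3LYP-D3(BJ)/def2-SVP in the gas phase, in electronic energy, between the separate, relaxed molecules of the two sides. How large is the shift? In electronic energy in the gas phase, the change from B3LYP-D3(BJ)/def2-SVP to B3LYP-D3(BJ)/def2-TZVP//B3LYP-D3(BJ)/def2-SVP raises the barrier, counted from the separated molecules, by 5.4 kcal/mol.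

Two levels remain, each with a functional of another name. What does the first of them return? On the geometries in hand, it returns a 20.4 kcal/mol barrier at PBE0-D3(BJ)/def2-TZVP//B3LYP-D3(BJ)/def2-SVP in the gas phase, in electronic energy, above the separated molecules. The step as a whole has a reaction energy of -35.6 kcal/mol at PBE0-D3(BJ)/def2-TZVP//B3LYP-D3(BJ)/def2-SVP in the gas phase, in electronic energy, between the separate, relaxed molecules of the two sides. Which way does the barrier shift, and by how much? In electronic energy in the gas phase, the change from B3LYP-D3(BJ)/def2-SVP to PBE0-D3(BJ)/def2-TZVP//B3LYP-D3(BJ)/def2-SVP raises the barrier, counted from the separated molecules, by 2.1 kcal/mol.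

That leaves the second of the pair. Its entry for the saddle point is a 21.6 kcal/mol barrier at ωB97X-D/def2-SVP//B3LYP-D3(BJ)/def2-SVP in the gas phase, in electronic energy, above the separated molecules. Beside it stands a reaction energy of -41.2 kcal/mol at ωB97X-D/def2-SVP//B3LYP-D3(BJ)/def2-SVP in the gas phase, in electronic energy, between the separate, relaxed molecules of the two sides. And the shift here? In electronic energy in the gas phase, the change from B3LYP-D3(BJ)/def2-SVP to ωB97X-D/def2-SVP//B3LYP-D3(BJ)/def2-SVP raises the barrier, counted from the separated molecules, by 3.3 kcal/mol.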